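In the reaction as drawn, `C[C:2](=O)[NH:3][CH:7]=[C:5](C)C>>[H]/[N:3]=[CH:7]/[C:5](C)(C)[C:2](C)=O`, C2-C5 must form and N3-C2 must break. Its class: steps of two public data sets, computed anew, in which bonds between the same elements form, break and change their order in the same pattern.

What is the starting molecule? It is an open-chain enamide: one nitrogen carries an acetyl group and an alkene carbon. The drawn reactant holds no ring, and neither does the drawn product.

What sits at each reacting atom? C2 is the carbonyl carbon of the acetyl group; it bears a methyl group and the carbonyl oxygen, and its third neighbour is N3. N3 bears one hydrogen and links C2 to C7. C7 bears one hydrogen and is joined by a double bond to C5. C5 bears two methyl groups.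

Which changes does the step make? C2-C5 forms, a new carbon-carbon bond between the carbonyl carbon and the alkene carbon that bears the two methyl groups. N3-C2 breaks, and the nitrogen loses its acetyl group. N3-C7 rises to a double bond. C5-C7 drops to a single bond. The methyl groups, the carbonyl oxygen and the hydrogens on N3 and C7 stay on the atoms that bore them.

What is new in the product? It is an open-chain imine and a ketone in one molecule: N3 keeps its hydrogen in a new imine group, and C5 now bears four carbon neighbours, among them the acetyl carbon.

What shape do the reacting atoms take on the way? At the saddle point C2, N3, C7 and C5 form a ring of four atoms.

Counted from the minimum at the reactant end of the path: electronic energies, gas phase, geometries from B3LYP-D3(BJ)/def2-SVP throughout. At B3LYP/def2-SVP this step's barrier is 63.7 kcal/mol, at B3LYP-D3(BJ)/def2-SVP 61.7 kcal/mol: a move by -2.0 kcal/mol. That move has a median of -0.1 kcal/mol in its class (196 steps computed alike) and runs from -1.3 kcal/mol to +0.7 kcal/mol in eight of ten: this step lies under the lower end of that span. A small median move, -0.1 kcal/mol: what counts on a next step of this class computed alike is the allowance, 1.2 kcal/mol around the barrier at B3LYP/def2-SVP with the median added: it held in eight of ten or more of these steps. For this step the sum is 63.6 kcal/mol and the barrier at B3LYP-D3(BJ)/def2-SVP 61.7 kcal/mol: 1.9 kcal/mol apart, outside the allowance; without the median added the miss is 2.0 kcal/mol; this step is itself among the 196 steps counted.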